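`C[N+:2](C)([O-:1])[CH2:3][C:6]#[C:8]c1ccccc1Cl>>C[N:2](C)[O:1][C:8](c1ccccc1Cl)=[C:6]=[CH2:3]`

`C[N+:2](C)([O-:1])[CH2:3][C:6]#[C:8]C1CCCC1>>C[N:2](C)[O:1][C:8](C1CCCC1)=[C:6]=[CH2:3]`

One class holds both reactions shown: taken from left to right as drawn, either one is a [2,3] shift of propargylamine N-oxides to O-allenyl hydroxylamines.

The 2-chlorophenyl member and the cyclopentyl member differ in one group, the substituent on C8. In the 2-chlorophenyl member this is a benzene ring with chlorine on the ring carbon next to the point of attachment; in the cyclopentyl member it is a saturated five-membered carbon ring bonded through one of its ring carbons. On the left-hand side of each reaction stands an amine oxide: N2 bears a positive formal charge, two methyl groups, the negatively charged O1 and the methylene carbon C3. C3 is joined to the alkyne carbon C6, whose partner is C8. On the right-hand side stands an uncharged allene: its end carbon C8 bears the dimethylaminooxy group, and its other end, C3, is a methylene. In both reactions the C8-O1 bond forms and the C3-N2 bond breaks. C6-C3, drawn single on the left, is drawn double on the right; C8-C6, drawn triple on the left, is drawn double on the right. The changed group stands directly on C8 on both sides, and C8 is an atom whose bonds change.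

Only the kind of energy changes; level and medium stay B3LYP-D3(BJ)/def2-SVP and the gas phase; for both members the reaction energy is taken between the reactant and the product, each at its lowest located minimum, right-hand side less left-hand side; two reaction energies within 1.0 kcal/mol of each other are too close to call; otherwise the more negative one is named as the lower; reactants and products keep the structures optimised at B3LYP-D3(BJ)/def2-SVP, where their harmonic frequencies are computed as well; zero-point correction means adding, for each molecule, the energy that its harmonic vibrations keep at absolute zero. Taken in electronic energy, the reaction energy is -14.5 kcal/mol in the 2-chlorophenyl member's case and -19.8 kcal/mol in the cyclopentyl member's; the cyclopentyl member's reaction energy is the lower of the two, by 5.3 kcal/mol. For the reaction energy in the zero-point-corrected energy the calculation returns -16.2 kcal/mol for the 2-chlorophenyl member and -21.2 kcal/mol for the cyclopentyl member; the difference comes to 5.0 kcal/mol, and the lower value belongs to the cyclopentyl member. The difference, the cyclopentyl member's reaction energy less the 2-chlorophenyl member's, is what a formal exchange would cost or give: the cyclopentyl member's reaction forwards together with the 2-chlorophenyl member's backwards. On going from electronic energy to the zero-point-corrected energy the reaction energy of the 2-chlorophenyl member shifts by -1.7 kcal/mol, the one of the cyclopentyl member by -1.4 kcal/mol; the difference reads -5.3 kcal/mol in electronic energy and -5.0 kcal/mol in the zero-point-corrected energy and so changes by 0.3 kcal/mol. In this class, where 46 pairs of 36 reactions are counted, by size, reaction energies shift by 0.7 kcal/mol in the median and differences change by 0.1 kcal/mol; eight in ten differences change by no more than 0.1 kcal/mol; for the 25 pairs that can be ranked in electronic energy, the ranking in the zero-point-corrected energy is the same in 23, reversed in none and too close to call in 2; this pair was itself counted for the class. Given a further pair from this class, estimate the difference in the zero-point-corrected energy by the one in electronic energy; eight times out of ten the two lie within 0.1 kcal/mol; of the 25 ranked pairs the ranking survives in 23; single reaction energies are shifted at least twice as much, 0.7 kcal/mol against 0.1 kcal/mol in the median; agreement between the two settings is counted; the accuracy of the harmonic treatment is a separate matter. In this pair the difference changes by 0.3 kcal/mol, outside the rule's 0.1 kcal/mol; the cyclopentyl member stays the lower member, in electronic energy and in the zero-point-corrected energy.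

How often such an estimate holds was counted on some computed cases of the class; for further cases it may hold less often.

On the same geometries the more reliable ωB97M-V/def2-TZVP gives electronic reaction energies of -9.6 kcal/mol for the 2-chlorophenyl member and -13.4 kcal/mol for the cyclopentyl member.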